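What changes in this step, bond by bond, and on which atoms?

Begin with the groups on the reacting atoms in the drawing, `CC(C)(C)Oc1ccc[c:4](-[c:5]2[n:2][o:1][c:7](=O)[o:6]2)c1>>CC(C)(C)Oc1ccc[c:4]([N:2]=[C:5]=[O:6])c1.O=[C:7]=[O:1]`: C5 carries an aryl ring through C4, and C7 carries an unlabelled carbonyl oxygen.

The step drawn here, read from left to right, is a loss of carbon dioxide from a dioxazolone to an isocyanate (the Lossen type).

The dioxazolone is a five-membered ring that runs C5, N2, O1, C7, O6 and back to C5. The three partners of C5 are C4, N2 and O6, and those of C7 are O1, O6 and the carbonyl oxygen. N2 has two partners, C5 and O1. C4 is a carbon of the aryl ring, with two ring carbons as neighbours besides C5, and that ring holds a tert-butoxy group meta to C4.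

The product side has two molecules. One is the aryl isocyanate, where N2 has C4 and C5 as its partners and C5 has N2 and O6. The other is carbon dioxide, built from C7, O1 and the carbonyl oxygen.

The new bond is C4-N2. Three bonds are gone: C4-C5, N2-O1 and C7-O6, and two of these three lie in the ring. C4 passes from C5 to N2, so the aryl ring stands on nitrogen on the product side. C5-O6 rises to a double bond in the isocyanate, and O1-C7 rises to a double bond in carbon dioxide.

The two levels differ in how the energy is computed, not in the structures: the geometries are those of B3LYP-D3(BJ)/def2-SVP; all energies are electronic energies in the gas phase; reaction energies are differences between the separate, relaxed molecules of the two sides.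

From B3LYP/def2-SVP to B3LYP-D3(BJ)/def2-SVP this step's reaction energy goes from -44.1 kcal/mol to -40.8 kcal/mol: a shift of +3.3 kcal/mol.

In this class, with 256 steps counted, the median shift is +3.5 kcal/mol, with eight of ten between +3.2 kcal/mol and +4.2 kcal/mol; this step is among those counted and lies inside that span.

Given a further step of the class, add 3.5 kcal/mol to its reaction energy at B3LYP/def2-SVP to estimate the one at B3LYP-D3(BJ)/def2-SVP, usually to within 0.7 kcal/mol, as far as that span reaches from the median; that margin is on the change of level alone.

This step by the rule: -44.1 kcal/mol plus 3.5 kcal/mol comes to -40.6 kcal/mol; the calculation at B3LYP-D3(BJ)/def2-SVP has -40.8 kcal/mol, 0.2 kcal/mol away, inside the margin.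

How often such an estimate holds was counted on some computed cases of the class; for further cases it may hold less often.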